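How much can a group that touches no reacting atom alter the loss of nitrogen from a three-membered ring?

The methoxycarbonyl member starts from `CCOC1(CC(=O)OC)N=N1`, and its step is drawn as `CC[O:9][C@:2]1(CC(=O)OC)[N:1]=[N:3]1>>CC[O:9][C:2]CC(=O)OC.[N:1]#[N:3]`. The molecule holds a three-membered ring of one carbon and two nitrogens. C2 is bonded to N1 and N3, which are doubly bonded to each other, and C2 also carries O9 of an ethoxy group and a methylene carbon. That methylene carbon bears the methoxycarbonyl group. In the step C2-N1 and C2-N3 break, and N1 and N3 leave as a nitrogen molecule, with C2 keeping its two other neighbours.

The other member, `CC[O:9][C:2]1(CCOC)[N:1]=[N:3]1`, differs in one place: a methoxymethyl group stands on that same methylene carbon. One methylene carbon separates the varied group from C2, and the group is attached to neither N1 nor N3. The bonds that break are the same two in both members.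

What has to be known? How high is the barrier in each member? What do the two ring bonds look like at the transition state? Where does each step end?

The barrier comes up for inspection at once. What follows is electronic energy at ωB97M-V/def2-TZVP on geometries from B3LYP-D3(BJ)/def2-SVP in the gas phase, with each barrier counted from the reactant at its lowest located minimum, wherever nothing else is named. For the barrier itself, from the methoxymethyl member to the methoxycarbonyl member the barrier in electronic energy above the reactant at its lowest located minimum at ωB97M-V/def2-TZVP//B3LYP-D3(BJ)/def2-SVP in the gas phase goes down by 1.1 kcal/mol, from 31.8 kcal/mol to 30.7 kcal/mol. What does the method used for the geometries give for the same pair? The barrier in electronic energy above the reactant at its lowest located minimum at B3LYP-D3(BJ)/def2-SVP in the gas phase for the methoxymethyl member, 28.7 kcal/mol, is higher than that for the methoxycarbonyl member, 27.3 kcal/mol.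

A pair of barriers says nothing yet about the structures at the top. Both ring bonds run from C2, and each needs its own look. Take C2-N1 to begin with: how long is it in each member? C2-N1 at the transition state of the methoxycarbonyl member, 1.72 Å, is shorter than that bond at the transition state of the methoxymethyl member, 2.05 Å. Now the other ring bond, C2-N3. C2-N3 at the transition state of the methoxymethyl member, 1.74 Å, is shorter than that bond at the transition state of the methoxycarbonyl member, 2.03 Å.

A distance is one measure of a breaking bond, and a careful reader asks for a second. Bond orders are Wiberg bond orders in the IAO basis, at B3LYP-D3(BJ)/def2-SVP. How far has C2-N1 come by that measure? The share of its change in bond order that C2-N1 has made at the transition state of the methoxycarbonyl member, 29%, is smaller than that at the transition state of the methoxymethyl member, 47%. And C2-N3? The share of its change in bond order that C2-N3 has made at the transition state of the methoxycarbonyl member, 46%, is larger than that at the transition state of the methoxymethyl member, 30%.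

Where does each transition state sit on the path from reactant to products? The transition state is early in both members. And where does each step end, once the products have separated? The reaction energy in electronic energy between the separate, relaxed molecules of the two sides at ωB97M-V/def2-TZVP//B3LYP-D3(BJ)/def2-SVP in the gas phase for the methoxymethyl member, -0.5 kcal/mol, and that for the methoxycarbonyl member, -1.2 kcal/mol, are about the same.

Does the C2-N1 distance at the transition state go along with the barrier in this pair?

In this pair the lower barrier in electronic energy above the reactant at its lowest located minimum at ωB97M-V/def2-TZVP//B3LYP-D3(BJ)/def2-SVP in the gas phase goes with the shorter C2-N1 distance at the transition state.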